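Take the groups around the reacting atoms in `O=C1CC[N+:2](=[CH2:1])[N-:4]1.CC(C)C[C:6]#[CH:8]>>CC(C)C[C:6]1=[CH:8][CH2:1][N:2]2CCC(=O)[N:4]21`. C1 is a methylene end on N2, and N2, with its formal positive charge, belongs to a five-membered ring. N4 stands in that same ring with a formal negative charge, bonded to N2 and to the carbonyl carbon. On the other partner, C6 carries the isobutyl group and C8 carries a hydrogen. Two bonds form, C1-C8 and N4-C6, and a second five-membered ring closes. C1-N2 drops to a single bond, and C6-C8 goes from a triple bond to a double bond.

As drawn, from left to right, this step is a 1,3-dipolar cycloaddition of an azomethine imine to an alkyne.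

The saddle point and the minima on both sides were optimised at B3LYP-D3(BJ)/def2-SVP, and every other level named here is a single point on those geometries. Two things are open. How high is the barrier, and how much does that figure depend on the level written beside it?

The setting, unless another is named: electronic energy, B3LYP-D3(BJ)/def2-SVP, the gas phase, with a barrier measured from the separated molecules. The calculation starts from a barrier of 2.7 kcal/mol at B3LYP-D3(BJ)/def2-SVP in the gas phase, in electronic energy, above the separated molecules. For the whole step there is a -63.1 kcal/mol reaction energy at B3LYP-D3(BJ)/def2-SVP in the gas phase, in electronic energy, between the separate, relaxed molecules of the two sides.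

What becomes of these two figures at M06-2X/6-31G(d)? The climb comes out as a barrier of 4.4 kcal/mol at M06-2X/6-31G(d)//B3LYP-D3(BJ)/def2-SVP in the gas phase, in electronic energy, above the separated molecules. The two sides of the step are separated by a -64.7 kcal/mol reaction energy at M06-2X/6-31G(d)//B3LYP-D3(BJ)/def2-SVP in the gas phase, in electronic energy, between the separate, relaxed molecules of the two sides. With B3LYP-D3(BJ)/def2-SVP as the reference, M06-2X/6-31G(d)//B3LYP-D3(BJ)/def2-SVP gives a barrier, counted from the separated molecules, that is 1.7 kcal/mol higher, in electronic energy in the gas phase.

Does the basis set matter for this saddle point? The next single point, M06-2X/6-311+G(d,p), has to say. It yields a barrier of 7.2 kcal/mol at M06-2X/6-311+G(d,p)//B3LYP-D3(BJ)/def2-SVP in the gas phase, in electronic energy, above the separated molecules. The whole step then carries a -59.0 kcal/mol reaction energy at M06-2X/6-311+G(d,p)//B3LYP-D3(BJ)/def2-SVP in the gas phase, in electronic energy, between the separate, relaxed molecules of the two sides. With B3LYP-D3(BJ)/def2-SVP as the reference, M06-2X/6-311+G(d,p)//B3LYP-D3(BJ)/def2-SVP gives a barrier, counted from the separated molecules, that is 4.5 kcal/mol higher, in electronic energy in the gas phase.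

What does a different functional give? Now the question goes to PBE0-D3(BJ)/def2-TZVP. The saddle point here has a barrier of 5.7 kcal/mol at PBE0-D3(BJ)/def2-TZVP//B3LYP-D3(BJ)/def2-SVP in the gas phase, in electronic energy, above the separated molecules. For the two sides, the calculation has a -63.7 kcal/mol reaction energy at PBE0-D3(BJ)/def2-TZVP//B3LYP-D3(BJ)/def2-SVP in the gas phase, in electronic energy, between the separate, relaxed molecules of the two sides. With B3LYP-D3(BJ)/def2-SVP as the reference, PBE0-D3(BJ)/def2-TZVP//B3LYP-D3(BJ)/def2-SVP gives a barrier, counted from the separated molecules, that is 3.0 kcal/mol higher, in electronic energy in the gas phase.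

One functional remains, with two basis sets to ask about. Begin with ωB97X-D/def2-SVP. The computed climb is a barrier of 5.0 kcal/mol at ωB97X-D/def2-SVP//B3LYP-D3(BJ)/def2-SVP in the gas phase, in electronic energy, above the separated molecules. Beside it stands a -70.0 kcal/mol reaction energy at ωB97X-D/def2-SVP//B3LYP-D3(BJ)/def2-SVP in the gas phase, in electronic energy, between the separate, relaxed molecules of the two sides. With B3LYP-D3(BJ)/def2-SVP as the reference, ωB97X-D/def2-SVP//B3LYP-D3(BJ)/def2-SVP gives a barrier, counted from the separated molecules, that is 2.3 kcal/mol higher, in electronic energy in the gas phase.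

And what happens with the last basis set, at ωB97X-D/def2-TZVP? This final single point brings a barrier of 9.4 kcal/mol at ωB97X-D/def2-TZVP//B3LYP-D3(BJ)/def2-SVP in the gas phase, in electronic energy, above the separated molecules. The whole step comes to a -60.5 kcal/mol reaction energy at ωB97X-D/def2-TZVP//B3LYP-D3(BJ)/def2-SVP in the gas phase, in electronic energy, between the separate, relaxed molecules of the two sides. With B3LYP-D3(BJ)/def2-SVP as the reference, ωB97X-D/def2-TZVP//B3LYP-D3(BJ)/def2-SVP gives a barrier, counted from the separated molecules, that is 6.7 kcal/mol higher, in electronic energy in the gas phase.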